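`C/[N+:4]([CH2-:6])=[CH:8]\C#N.C[Se][CH:3]=[CH2:2]>>C[Se][C@@H:3]1[C@@H:8](C#N)[N:4](C)[CH2:6][CH2:2]1`

`C/[N+:4]([CH2-:6])=[CH:8]\C#N.C[CH:3]=[CH2:2]>>C[N:4]1[CH2:6][CH2:2][C@H:3](C)[C@H:8]1C#N`

The two reactions shown share their class: either one, taken from left to right as drawn, is a 1,3-dipolar cycloaddition of an azomethine ylide to an alkene.

The methylseleno member and the methyl member start from one and the same azomethine ylide on the left-hand side: N4 carries a methyl group and a formal positive charge, C6 is a methylene end with a formal negative charge, and C8 carries the cyano group. The other molecule on the left is an alkene in each member, with C3 double-bonded to the terminal carbon C2. On the right-hand side each member has a single molecule, a five-membered ring made up of C3, C8, N4, C6 and C2, with both formal charges gone. Two bonds are new in that ring, C8-C3 and C6-C2, the same pair in both members. C3-C2 drops to a single bond, and the carbon-nitrogen double bond of the ylide is a single bond in the ring. No link between two atoms is gone. The one group that is changed sits on C3, an atom whose bonds change: a methylseleno group, attached through selenium, in the methylseleno member, and a methyl group in the methyl member. On the left that group is on an alkene carbon; on the right it is on a ring carbon joined to C8 and C2.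

Both reaction energies are defined alike: the difference between the separate, relaxed molecules of the two sides, with the left-hand side subtracted; two reaction energies within 1.0 kcal/mol of each other are too close to call; otherwise the more negative one is named as the lower; the four reaction energies are computed at B3LYP-D3(BJ)/def2-SVP for the gas phase; reactants and products keep the structures optimised at B3LYP-D3(BJ)/def2-SVP, where their harmonic frequencies are computed as well; free energy is meant at 298.15 K, with each molecule as an ideal gas at 1 atm; where two molecules become one, the free motion of two is traded for vibration in one, and the entropy so lost puts the reaction energy in free energy above the electronic one.

In electronic energy the methylseleno member shows a reaction energy of -56.1 kcal/mol, the methyl member one of -57.7 kcal/mol; the difference comes to 1.6 kcal/mol, and the lower value belongs to the methyl member.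

The reaction energies in free energy are -38.4 kcal/mol (the methylseleno member) and -39.3 kcal/mol (the methyl member); with a difference of 0.9 kcal/mol no lower member is named.

Run the methyl member's reaction forwards and the methylseleno member's backwards, on paper: the energy of that exchange is the methyl member's reaction energy less the methylseleno member's.

The methylseleno member's reaction energy shifts by +17.7 kcal/mol between electronic energy and free energy; the methyl member's shifts by +18.4 kcal/mol; the difference was -1.6 kcal/mol and becomes -0.9 kcal/mol: a change of 0.7 kcal/mol.

The count for this class covers 381 pairs built from 354 reactions: the median sizes are 18.6 kcal/mol for the shift of a reaction energy and 0.5 kcal/mol for the change of a difference; in eight pairs out of ten the change stays at 1.0 kcal/mol or less; of 298 pairs with a lower member in electronic energy, that member is still the lower in free energy in 278, the other one in none, and the call is too close in 20; this pair is part of that count.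

For a pair of the class that was not counted, the difference in electronic energy serves as the estimate in free energy, to within 1.0 kcal/mol eight times out of ten; of the 298 ranked pairs the ranking survives in 278; single reaction energies are shifted at least twice as much, 18.6 kcal/mol against 0.5 kcal/mol in the median; agreement between the two settings is counted; the accuracy of the harmonic treatment is a separate matter.

In this pair the difference changes by 0.7 kcal/mol, within the rule's 1.0 kcal/mol; in electronic energy the lower reaction energy belongs to the methyl member; in free energy the call is too close.

How often such an estimate holds was counted on some computed cases of the class; for further cases it may hold less often.

On the same geometries the more reliable ωB97M-V/def2-TZVP gives electronic reaction energies of -64.0 kcal/mol for the methylseleno member and -65.2 kcal/mol for the methyl member.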